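What do the drawn structures say on their own? The reactant `N[c:6]1o[cH:2][c:8](O)[c:1]1O` is a five-membered ring of four carbons and one oxygen. C6 sits next to the ring oxygen and bears the amino group. C2, on the other side of that oxygen, bears a hydrogen. C1 and C8 each bear a hydroxyl group. In the product `N[C:6]12O[CH:2]1[C:8](O)=[C:1]2O` there is a new bond across the ring: C6-C2 forms. That closes a three-membered ring of C6, C2 and the oxygen, which shares its C6-C2 edge with a four-membered ring of C6, C1, C8 and C2. The drawn double bond of the product lies between C1 and C8, and both hydroxyl groups remain on it.

What would one make of this with no calculation at hand? The forecaster reasoned that the delocalised ring of the reactant has to be given up while two small rings are built at once. It reasoned that the amino group ends on a tetrahedral bridgehead carbon and should offer no real help on the way. The forecaster concluded that the barrier should be very high. It expected a product lying high above the reactant, and it expected a transition state in which C6 and C2 would already stand close, so a late one. The forecaster thought that a single bond-forming event would give a path with neither intermediate nor shoulder.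

Before any value can be weighed, its meaning has to be fixed: the level is B3LYP-D3(BJ)/def2-SVP in the gas phase and the energies are given in electronic energy, unless something else is named; a barrier is counted from the minimum at the reactant end of the path. The same holds for the measure of bonding: the bond orders are of Wiberg's kind, in the IAO basis.

Where along the path does the top lie, and how are C6 and C2 joined there? The calculation gives this answer: 40% into the stretch of the path in which the bonds change, the electronic energy at B3LYP-D3(BJ)/def2-SVP in the gas phase stands at 76.2 kcal/mol above the minimum at the reactant end of the path; C6-C2 is 1.86 Å long (bond order 0.46). How is that position to be judged? On that question, the blind forecast that the transition state would be late does not hold: judged by how far the bond changes have come, the transition state is central.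

How high is the climb? The calculation yields a barrier of 76.2 kcal/mol in electronic energy above the minimum at the reactant end of the path at B3LYP-D3(BJ)/def2-SVP in the gas phase. Does a second functional with another basis, on the same geometries, tell something else? It yields a barrier of 74.1 kcal/mol in electronic energy above the minimum at the reactant end of the path at ωB97M-V/def2-TZVP//B3LYP-D3(BJ)/def2-SVP in the gas phase. As for the height, the blind forecast of 72.0 kcal/mol for the barrier in electronic energy above the minimum at the reactant end of the path at B3LYP-D3(BJ)/def2-SVP in the gas phase came out 4.2 kcal/mol too low.

What remains to be known is where the molecule stands near the product end of the path. The things to look at are the C6-C2 distance, its bond order, and the energy. According to the calculation, 98% into the stretch of the path in which the bonds change, the electronic energy at B3LYP-D3(BJ)/def2-SVP in the gas phase stands at 63.4 kcal/mol above the minimum at the reactant end of the path; C6-C2 is 1.52 Å long (bond order 0.85).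

One question is left, on the course between these two points of the path. On the course of the bond changes, the blind forecast that the path would run in one stage holds: along the path the bonds change in one stage.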